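`C[C:2](=O)[O:7]/[CH:3]=[CH:4]\[C:9](c1ccccn1)=[O:6]>>C[C:2](=O)[O:6]/[C:9](c1ccccn1)=[CH:4]\[CH:3]=[O:7]`

`C[C:2](=O)[O:7]/[CH:3]=[CH:4]\[C:9](c1cccc(F)c1)=[O:6]>>C[C:2](=O)[O:6]/[C:9](c1cccc(F)c1)=[CH:4]\[CH:3]=[O:7]`

Read from left to right, both reactions drawn here are of one class: each is a 1,5-shift of an acyl group between the two oxygens of an enol ester of a 1,3-dicarbonyl compound.

The single change between the two structures is the ring on C9: the 2-pyridyl member carries a pyridine ring joined through the carbon next to its ring nitrogen, and the 3-fluorophenyl member carries a benzene ring with fluorine at the meta position. The rest of the two starting materials is identical. Each has a chain of three carbons, C3, C4 and C9. C3 and C4 are joined by a double bond, and C3 carries O7, which holds an acetyl group through its carbonyl carbon C2. C9 is a ketone carbon, double-bonded to O6.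

Draw the arrows and the acetyl group is what travels in both reactions. O6-C2 forms and O7-C2 breaks, and C2 passes from O7 to O6. Along the chain, O6-C9 drops to a single bond, C9-C4 rises to a double bond, C4-C3 drops to a single bond and C3-O7 rises to a double bond. The changed ring sits directly on C9, an atom that keeps all its neighbours, one bond away from O6, the oxygen that takes up the acetyl group. Each product carries the acetoxy group on C9, beside that ring, and ends its chain in an aldehyde at C3.

For either member a barrier is the height above the reactant at its lowest located minimum; one set of geometries, from B3LYP-D3(BJ)/def2-SVP, serves both kinds of energy, and the harmonic frequencies come from there too; the level B3LYP-D3(BJ)/def2-SVP and the gas phase hold for every barrier here; a gap is called only where it is larger than 1.0 kcal/mol; for the free energies every molecule counts as an ideal gas at 1 atm and 298.15 K.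

For the 2-pyridyl member the barrier in electronic energy is 14.4 kcal/mol, for the 3-fluorophenyl member it is 13.4 kcal/mol, a gap of 1.0 kcal/mol: too close to call.

In free energy the barrier is 15.8 kcal/mol for the 2-pyridyl member and 14.3 kcal/mol for the 3-fluorophenyl member: the 3-fluorophenyl member has the lower one, by 1.5 kcal/mol.

Going from electronic energy to free energy, the barrier of the 2-pyridyl member moves by +1.4 kcal/mol, that of the 3-fluorophenyl member by +0.9 kcal/mol; taken as the 3-fluorophenyl member's barrier less the 2-pyridyl member's, the gap is -1.0 kcal/mol in electronic energy and -1.5 kcal/mol in free energy, a move of 0.5 kcal/mol.

Among 311 counted pairs that 235 reactions of the class form, barriers move by 0.6 kcal/mol in the median, gaps by 0.4 kcal/mol, each taken without its sign; in eight of ten pairs the gap moves by 0.7 kcal/mol at most; the order that is called in electronic energy, in 175 pairs, stands in free energy in 148, is turned round in none and is too close to call in 27; the count holds this pair too.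

As for a further pair of this class, take the gap in electronic energy as the estimate of the gap in free energy, usually to within 0.7 kcal/mol; a barrier by itself moves by 0.6 kcal/mol in the median, more than a gap (0.4 kcal/mol) but less than twice as far; these numbers leave aside how near the harmonic treatment comes to the truth.

Worked on this pair: a move of 0.5 kcal/mol, within the 0.7 kcal/mol that eight of ten keep; the order of the two is too close to call in electronic energy and called in free energy, with the 3-fluorophenyl member the lower.

How often such an estimate holds was counted on some computed cases of the class; for further cases it may hold less often.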